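Student: What actually happens along the path of `c1cc([C:4]#[N+:9][S-:7])ccc1C1CC1.Br[C:3]#[CH:2]>>Br[c:3]1[c:4](-c2ccc(C3CC3)cc2)[n:9][s:7][cH:2]1`?

Tutor: Start with the bonds that have to be made. Two bonds form, C4-C3 and S7-C2, and the drawing marks none that breaks. Now read the left side. In the sulfur-bearing reactant, C4 carries a benzene ring with a cyclopropyl group in the para position, N9 carries the formal plus charge and S7 the formal minus charge, and C4-N9 is drawn as a triple bond. In the bromine-bearing reactant, C3 carries the bromine, C2 carries the hydrogen, and C3-C2 is drawn as a triple bond. C4 and S7 are the two ends of the chain of three atoms through N9, and C3 and C2 are the two carbons of the alkyne. Now read the right side. The product as drawn holds a five-membered ring of three carbons, one nitrogen and one sulfur, with the bromine and the aryl group on neighbouring ring carbons. So C4 must reach C3 and S7 must reach C2, with N9 staying between C4 and S7. The carbon-bromine bond is drawn on both sides. Also drawn on both sides are the benzene ring and the cyclopropyl group.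

The step drawn here, read from left to right, is a 1,3-dipolar cycloaddition of a nitrile sulfide to an alkyne.

A word on the numbers: the level is B3LYP-D3(BJ)/def2-SVP in the gas phase and the energies are given in electronic energy, unless something else is named; a barrier is counted from the complex of the two partners. The bond orders are of Wiberg's kind, in the IAO basis. The path has a single stage.

You can now follow the path from the reactant end. Where does the transition state lie? The transition state comes at 24% of the stretch of the path in which the bonds change, and judged by how far the bond changes have come, the transition state is early. How high is the barrier? The climb comes out as a 15.1 kcal/mol barrier in electronic energy above the complex of the two partners at B3LYP-D3(BJ)/def2-SVP in the gas phase. Right beside it stands a 17.3 kcal/mol barrier in electronic energy above the complex of the two partners at ωB97M-V/def2-TZVP//B3LYP-D3(BJ)/def2-SVP in the gas phase.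

For the atoms themselves, look at C4-C3 and S7-C2: at 25% of the stretch of the path in which the bonds change the electronic energy at B3LYP-D3(BJ)/def2-SVP in the gas phase is 15.1 kcal/mol above the complex of the two partners, with C4-C3 at 2.37 Å (bond order 0.21), S7-C2 at 2.65 Å (0.27). Then take C4-C3 and S7-C2 again: at 96% of that stretch the energy is -58.7 kcal/mol, with C4-C3 at 1.48 Å (bond order 1.15), S7-C2 at 1.91 Å (1.09). The point at 96% of that stretch is not the path's end: its energy stands 16.2 kcal/mol above the minimum at the product end of the path. The step has a reaction energy of -74.9 kcal/mol in electronic energy between the minima at the two ends of the path at B3LYP-D3(BJ)/def2-SVP in the gas phase. With the geometries unchanged, a better level, ωB97M-V/def2-TZVP, gives this step a reaction energy of -83.2 kcal/mol.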